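Let us stay at the board for a while and read the groups off the drawing. The step as drawn is `CC(C)[C:8]#[N+:1][O-:7].N#C[C:9]#[C:2]C#N>>CC(C)[c:8]1[n:1][o:7][c:2](C#N)[c:9]1C#N`. On the left we have `CC(C)[C:8]#[N+:1][O-:7]`. C8 carries an isopropyl group and is joined by a triple bond to N1. N1 bears the formal positive charge and is joined to O7, which bears the formal negative charge. So C8, N1 and O7 make a chain of three atoms, and the only substituent on that chain stands on C8. The other molecule is `N#C[C:9]#[C:2]C#N`: C9 and C2 share a triple bond, and each of these two carbons carries a cyano group.

The step drawn here, read from left to right, is a 1,3-dipolar cycloaddition of a nitrile oxide to an alkyne.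

What has to change we can read from the right-hand side, `CC(C)[c:8]1[n:1][o:7][c:2](C#N)[c:9]1C#N`. There C8 is bonded to C9 and O7 is bonded to C2, so two bonds form, and C8, N1, O7, C2 and C9 close into a ring of five atoms. The isopropyl group stays on C8, and the cyano groups stay on C9 and C2. N1 and O7 remain neighbours in that ring, C9 and C2 remain neighbours too, and the ring as drawn carries no formal charge. The two new bonds, C8-C9 and O7-C2, are the ones we follow along the path.

Two conventions go on the board next. Unless the sentence names something else, read every energy as electronic energy at B3LYP-D3(BJ)/def2-SVP in the gas phase and every barrier as measured from the complex of the two partners. The charges are IAO charges and the bond orders are of Wiberg's kind, in the IAO basis.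

We start the walk with C8 and C9, and with O7 and C2, the two pairs of atoms that are to be joined: at 25% of the stretch of the path in which the bonds change, the electronic energy at B3LYP-D3(BJ)/def2-SVP in the gas phase is 12.6 kcal/mol above the complex of the two partners, with C8-C9 at 2.30 Å (bond order 0.20), O7-C2 at 2.27 Å (0.18).

Where does the transition state lie? The transition state comes at 31% of the stretch of the path in which the bonds change.

How high does it stand? The calculation gives a barrier of 13.0 kcal/mol at B3LYP-D3(BJ)/def2-SVP in the gas phase, in electronic energy, above the complex of the two partners. Beside it stands a barrier of 13.9 kcal/mol at ωB97M-V/def2-TZVP//B3LYP-D3(BJ)/def2-SVP in the gas phase, in electronic energy, above the complex of the two partners.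

And how far have the forming bonds come at that saddle point? The two forming bonds have made 20% of their change in bond order at the transition state, on average: by that measure (under 40% early, over 60% late) it is early; where it lies on the way, in per cent of the stretch, is another measure. As for the profile as a whole, the path runs in one stage.

We return to the same pairs, C8 with C9 and O7 with C2: at 75% of the stretch of the path in which the bonds change, the electronic energy at B3LYP-D3(BJ)/def2-SVP in the gas phase is 20.1 kcal/mol below the complex of the two partners, with C8-C9 at 1.67 Å (bond order 0.93), O7-C2 at 1.77 Å (0.76). The path goes on beyond the point at 75% of that stretch: the energy there is still 48.3 kcal/mol above the minimum at the product end of the path. For the step as drawn, the reaction comes out with a reaction energy of -68.4 kcal/mol at B3LYP-D3(BJ)/def2-SVP in the gas phase, in electronic energy, between the minima at the two ends of the path. This step's reaction energy is better taken from ωB97M-V/def2-TZVP, which on the same geometries gives -78.1 kcal/mol.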